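How far along its path does the saddle point of this ring closure lie, and where does that stand among steps of its own kind?

Start at the reactant end of the path, before any bond has started to change. The reaction as drawn is `CCOC(=O)/[CH:1]=[CH:4]/[CH:8]=[CH:5]\[CH:9]=[C:6]=O>>CCOC(=O)[C@@H:1]1[CH:4]=[CH:8][CH:5]=[CH:9][C:6]1=O`. As drawn, from left to right, this step is a six-electron ring closure of a dienylketene to a cyclohexa-2,4-dienone.

Let us take the left-hand structure slowly and walk along it atom by atom. Its reacting carbons form one unbranched chain, and the labels run along it in the order C1, C4, C8, C5, C9, C6. An ethyl ester group sits on C1, at one end of that chain. At the other end stands the ketene unit: C6 is doubly bonded to C9 and also doubly bonded to an oxygen atom. Along the chain, three carbon-carbon double bonds alternate with two single bonds. The double bonds are C4-C1, C5-C8 and C6-C9, and the single bonds are C8-C4 and C9-C5. The C5-C8 double bond is drawn cis, with C4 and C9 on the same side of it. Each of C1, C4, C8, C5 and C9 carries one hydrogen atom, and C6 carries none.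

Now go to the right-hand structure and look for what has changed. The two ends of the chain are joined: C6-C1 forms, and this new bond closes a six-membered carbon ring. That is the one bond that forms, and none breaks. The other five changes run around the ring. C4-C1 drops to a single bond, and C8-C4 rises to a double bond. C5-C8 drops to a single bond, and C9-C5 rises to a double bond. C6-C9 drops to a single bond. The oxygen atom stays on C6, which is now a ring ketone carbon bonded to C1 and C9. C1 now has four different neighbours: its hydrogen, the ester group, C4 and C6. The ester group therefore sits on the ring carbon directly beside the ketone carbon, and the product is drawn with a defined configuration at C1.

How far a bond has come means the share that it has made of its change in Wiberg bond order between the path's two ends; energies are electronic, at B3LYP-D3(BJ)/def2-SVP, in the gas phase, counted from the minimum at the reactant end of the path. 5.8 kcal/mol is the barrier, -22.0 kcal/mol the reaction energy. The saddle point has C6-C1 at 2.24 Å (bond order 0.26). There the forming bond has come 26% of its way; in its class, 94 steps computed alike, the median is 28% and eight of ten lie between 25% and 29%: this step lies at the lower edge of that span, within a point of its end. These steps split at their median reaction energy, -28.2 kcal/mol: the more downhill half has its saddle points at a median of 27%, the other half at 28%: within a point of each other: in this class the two halves do not part; this step is of the less downhill half. Three classes computed alike, in the order of their median reaction energies, each with that median and with the median of how far the bonds have come at its saddle points: 410 steps of the kind a 1,3-dipolar cycloaddition of a nitrile sulfide to an alkene: -33.6 kcal/mol, 27%; this step's own class, 94 steps: -28.2 kcal/mol, 28%; 44 steps of the kind a loss of carbon dioxide from a 1,3,4-oxathiazol-2-one to a nitrile sulfide: +8.6 kcal/mol, 62%. In this step's class the bonds have come within 3 points of the class's median in eight of ten or more of the steps: so much to allow for on a next step of the class. At the more reliable ωB97M-V/def2-TZVP the median reaction energy for the 1,3-dipolar cycloaddition of a nitrile sulfide to an alkene would be about -44 kcal/mol in place of -33.6 kcal/mol. At ωB97M-V/def2-TZVP the median reaction energy for the loss of carbon dioxide from a 1,3,4-oxathiazol-2-one to a nitrile sulfide would be about +18 kcal/mol in place of +8.6 kcal/mol.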